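How high is the barrier of the step `COC[C:6]#[N+:5][S-:1].C1COC([C:2]#[N:4])O1>>COC[c:6]1[n:5][s:1][c:2](C2OCCO2)[n:4]1`, and on which choices does the quoted number rest? Two bonds have to be made, C6-N4 and S1-C2, and no bond is drawn as broken. C6-N5 and N4-C2 are triple bonds in the reactants, and both stay as bonds of the ring in the product. The ring of the product runs C6, N5, S1, C2, N4 and back to C6. In the first partner C6 carries a methoxymethyl group, N5 a formal positive charge and S1 a formal negative charge. In the second partner the cyano carbon C2 is bonded to a ring carbon between two oxygens. The step drawn here, read from left to right, is a 1,3-dipolar cycloaddition of a nitrile sulfide to a cyano group.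

How high does the saddle point stand in bare electronic energy, what becomes of that number as each further kind of energy comes in, and from which zero is it counted? As the convention for all that comes next, unless the sentence names something else, read every energy as electronic energy at ωB97M-V/def2-TZVP on geometries from B3LYP-D3(BJ)/def2-SVP in the gas phase and every barrier as measured from the separated molecules. The step then has a barrier of 3.7 kcal/mol above the separated molecules, in electronic energy at ωB97M-V/def2-TZVP//B3LYP-D3(BJ)/def2-SVP in the gas phase. Next on the ladder comes a barrier of 4.5 kcal/mol above the separated molecules, in electronic energy with zero-point energy at ωB97M-V/def2-TZVP//B3LYP-D3(BJ)/def2-SVP in the gas phase. The next rung holds a barrier of 4.2 kcal/mol above the separated molecules, in enthalpy at ωB97M-V/def2-TZVP//B3LYP-D3(BJ)/def2-SVP in the gas phase. Then comes a barrier of 17.1 kcal/mol above the separated molecules, in free energy (harmonic, 1 atm) at ωB97M-V/def2-TZVP//B3LYP-D3(BJ)/def2-SVP in the gas phase. The treatment of the low modes brings a barrier of 18.1 kcal/mol above the separated molecules, in free energy (low modes after Grimme, 1 atm) at ωB97M-V/def2-TZVP//B3LYP-D3(BJ)/def2-SVP in the gas phase. The standard state of a free energy for dissolved molecules is the reference concentration at which each species is counted, in place of a reference pressure. Referred to that state, the harmonic treatment gives a barrier of 15.2 kcal/mol above the separated molecules, in free energy (harmonic, 1 M) at ωB97M-V/def2-TZVP//B3LYP-D3(BJ)/def2-SVP in the gas phase. The treatment of the low modes gives a barrier of 16.3 kcal/mol above the separated molecules, in free energy (low modes after Grimme, 1 M) at ωB97M-V/def2-TZVP//B3LYP-D3(BJ)/def2-SVP in the gas phase.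

For two partners the separated molecules are one zero, and the complex they form, the minimum at the reactant end of the path, is the other. Counted from that complex, the step has a barrier of 13.9 kcal/mol above the complex of the two partners, in electronic energy at ωB97M-V/def2-TZVP//B3LYP-D3(BJ)/def2-SVP in the gas phase. The free energy counted there comes to a barrier of 14.6 kcal/mol above the complex of the two partners, in free energy (low modes after Grimme, 1 M) at ωB97M-V/def2-TZVP//B3LYP-D3(BJ)/def2-SVP in the gas phase. How far apart do the two zeros lie? Counted from the complex of the two partners the barrier in electronic energy at B3LYP-D3(BJ)/def2-SVP in the gas phase is 12.9 kcal/mol higher than counted from the separated molecules. The depth of the complex is no sharp number here: in a double-zeta basis close partners borrow each other's basis functions, and that lowers both the complex and the transition state by a few kcal/mol against the separated molecules.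

Where does the step lead? The step ends with a reaction energy that comes to -50.1 kcal/mol between the minima at the two ends of the path, in electronic energy at ωB97M-V/def2-TZVP//B3LYP-D3(BJ)/def2-SVP in the gas phase. The path also has a reaction energy that comes to -42.9 kcal/mol between the minima at the two ends of the path, in electronic energy at B3LYP-D3(BJ)/def2-SVP in the gas phase.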